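I start with what is drawn. The reactant is `COC(=O)[CH:5]=[O:9]`. C5 is an aldehyde carbon. It carries H5, it is double-bonded to O9, and its other neighbour is the carbonyl carbon of a methyl ester group. Nothing else sits on C5. O9 has C5 as its only partner.

Now the product, `COC([O-])=[C+:5][OH:9]`. H5 has left C5 and sits on O9. C5 is drawn with a positive charge and only two neighbours. The ester carbonyl oxygen is drawn with a negative charge, and the bond from the ester carbon to C5 is drawn double. I commit to the bookkeeping. C5-H5 breaks. O9-H5 forms. C5-O9 drops to a single bond. As drawn, the ester C=O also drops to a single bond, and the bond from the ester carbon to C5 rises to a double bond. That is the whole step: a hydrogen moves from one atom to the atom next door.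

What does the saddle point look like? H5 has to be in contact with both C5 and O9 while these two stay bonded. The reacting atoms C5, H5 and O9 form a ring of three atoms at the saddle point. No other atom takes part in the transfer.

The saddle point and the minima on both sides of it were optimised at B3LYP-D3(BJ)/def2-SVP. Every other level is a single point on those structures.

Now I need energies, and a convention comes in front of them: what follows is electronic energy at B3LYP-D3(BJ)/def2-SVP in the gas phase wherever nothing else is named, with each barrier counted from the minimum at the reactant end of the path. How high is the climb for this shift of H5? For the geometry's own level the result is an 86.8 kcal/mol barrier in electronic energy above the minimum at the reactant end of the path at B3LYP-D3(BJ)/def2-SVP in the gas phase. And where does the product end lie? The same calculation has a 51.4 kcal/mol reaction energy in electronic energy between the minima at the two ends of the path at B3LYP-D3(BJ)/def2-SVP in the gas phase.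

How far does the number differ from level to level? I take the levels one at a time, beginning with the one whose name is closest to the geometry's own. The single points there yield an 86.5 kcal/mol barrier in electronic energy above the minimum at the reactant end of the path at B3LYP/def2-SVP//B3LYP-D3(BJ)/def2-SVP in the gas phase. As for the shift, in electronic energy in the gas phase, the change from B3LYP-D3(BJ)/def2-SVP to B3LYP/def2-SVP//B3LYP-D3(BJ)/def2-SVP moves the barrier, counted from the minimum at the reactant end of the path, by 0.3 kcal/mol, which counts as about the same. The two ends of the path are separated by a 51.2 kcal/mol reaction energy in electronic energy between the minima at the two ends of the path at B3LYP/def2-SVP//B3LYP-D3(BJ)/def2-SVP in the gas phase.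

Next name on my list. Here the computed climb is an 86.4 kcal/mol barrier in electronic energy above the minimum at the reactant end of the path at M06-2X/def2-TZVP//B3LYP-D3(BJ)/def2-SVP in the gas phase. Against the geometry's own level, in electronic energy in the gas phase, the change from B3LYP-D3(BJ)/def2-SVP to M06-2X/def2-TZVP//B3LYP-D3(BJ)/def2-SVP moves the barrier, counted from the minimum at the reactant end of the path, by 0.4 kcal/mol, which counts as about the same. For the step as a whole I get a 49.1 kcal/mol reaction energy in electronic energy between the minima at the two ends of the path at M06-2X/def2-TZVP//B3LYP-D3(BJ)/def2-SVP in the gas phase.

One level remains. Its single points come out as an 84.6 kcal/mol barrier in electronic energy above the minimum at the reactant end of the path at ωB97M-V/def2-TZVP//B3LYP-D3(BJ)/def2-SVP in the gas phase. The product end is placed by a 48.0 kcal/mol reaction energy in electronic energy between the minima at the two ends of the path at ωB97M-V/def2-TZVP//B3LYP-D3(BJ)/def2-SVP in the gas phase. What is the shift this time? In electronic energy in the gas phase, the change from B3LYP-D3(BJ)/def2-SVP to ωB97M-V/def2-TZVP//B3LYP-D3(BJ)/def2-SVP lowers the barrier, counted from the minimum at the reactant end of the path, by 2.2 kcal/mol.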